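In `C[C:9](C)=[N:5][CH:6](C)[N:1](C)C>>C[C:9](C)(/[N:5]=[CH:6]/C)[N:1](C)C` the bond to be made is N1-C9 and the bond to be broken is C6-N1. A carbon-nitrogen bond forms, a carbon-nitrogen bond breaks, a carbon-nitrogen single bond becomes a double bond and a carbon-nitrogen double bond becomes a single bond: this pattern the step shares with the other members of its class, steps that start from one molecule, all from a public data set, all recomputed alike. Of a structure only the changing bonds, and which of them have an atom in common, decide on membership; 10 non-hydrogen atoms is the largest member's size.

What does the open-chain reactant carry at its reacting atoms? C9 bears two methyl groups and a double bond to N5. N5 has a single bond to C6 and carries no further group. C6 stands between the two nitrogen atoms and also bears a hydrogen and a methyl group. N1 is the nitrogen of a dimethylamino group, with two methyl groups of its own.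

Where does the dimethylamino group go? It passes from C6 to C9, a shift across N5.

What happens at N5? C9-N5 drops to a single bond and C6-N5 rises to a double bond.

What is new in the product? C9 is now a saturated carbon that holds both nitrogen atoms beside its two methyl groups, and C6 bears its hydrogen, its methyl group and the double bond to N5.

What do the reacting atoms form at the saddle point? N1, C9, N5 and C6 form a ring of four atoms.

Barriers from the minimum at the reactant end of the path, in electronic energy, in the gas phase, on geometries optimised at B3LYP-D3(BJ)/def2-SVP.

-2.5 kcal/mol: by so much this step's barrier moves from B3LYP/def2-SVP, 56.8 kcal/mol, to B3LYP-D3(BJ)/def2-SVP, 54.3 kcal/mol. That move has a median of -0.7 kcal/mol in its class (116 steps computed alike) and runs from -2.3 kcal/mol to 0.0 kcal/mol in eight of ten: this step lies under the lower end of that span. A median move of -0.7 kcal/mol is less than the scatter around it: the allowance counts for more than the median; take the barrier at B3LYP/def2-SVP of a next step computed alike and add the median of its class; the barrier at B3LYP-D3(BJ)/def2-SVP should lie within 1.6 kcal/mol of that: it held in eight of ten or more of these steps. With nothing added this step's barriers at B3LYP/def2-SVP and at B3LYP-D3(BJ)/def2-SVP lie 2.5 kcal/mol apart; once the median is added the distance is 1.8 kcal/mol (the sum: 56.1 kcal/mol): outside the allowance. This step is one of the 116 steps counted.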